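`C[C@@H:9]1[CH:6]=[C:2](c2ccccc2F)[CH2:1][N:7]=[N:5]1`

A methyl group stands on C9 and an ortho-fluorophenyl group on C2 in the step `C[C@@H:9]1[CH:6]=[C:2](c2ccccc2F)[CH2:1][N:7]=[N:5]1>>C/[CH:9]=[CH:6]/[C:2](c1ccccc1F)=[CH2:1].[N:7]#[N:5]`. The step drawn here, read from left to right, is a retro-Diels-Alder loss of dinitrogen from a 3,6-dihydropyridazine to a diene.

What stands on each side? The left side holds one molecule, `C[C@@H]1C=C(c2ccccc2F)CN=N1`, whose six-membered ring is made of four carbons and two adjacent nitrogens joined by a double bond. The right side holds two molecules: the open-chain diene `C=C(/C=C/C)c1ccccc1F` and dinitrogen, `N#N`.

Which bonds are gone? C9-N5 breaks and C1-N7 breaks, the two links from the ring's nitrogens to carbon. N5 and N7 make up the dinitrogen, and C9, C6, C2 and C1 make up the chain of the diene.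

Which bonds are new on the right? No atom pair is newly joined; the new bonds are added order between atoms that are joined already. C9-C6 rises to a double bond. C2-C1 rises to a double bond. C6-C2 drops to a single bond. N7-N5 rises to a triple bond.

What becomes of the substituted carbons? C9 is a stereocentre on the left and an alkene carbon on the right, with its methyl group trans to C2 across C9-C6. C1 is a ring methylene group on the left and the unsubstituted end of the diene on the right. C2, with its aryl group, is an inner carbon of the diene.

A single level serves throughout, B3LYP-D3(BJ)/def2-SVP in the gas phase, for geometries and harmonic frequencies too; a reaction energy here is the product side's energy less the reactant side's, taken between the separate, relaxed molecules of the two sides; the class is one in which one molecule becomes two; free energies are for ideal gases at 298.15 K, each species at 1 atm. A correction of -15.2 kcal/mol leads from this step's reaction energy of -29.8 kcal/mol in electronic energy to -45.0 kcal/mol in free energy. -12.8 kcal/mol is the entropy term by itself: splitting one molecule into two trades vibration for translation and rotation; the remaining -2.4 kcal/mol of the correction comes from zero-point energy and thermal enthalpy. For the 8,144 computed steps of whatever class in which one molecule becomes two, the largest with 24 non-hydrogen atoms, the correction has a median of -15.1 kcal/mol, and four in five lie between -17.1 kcal/mol and -13.3 kcal/mol; without a class to go by, the estimate is the electronic reaction energy less 15.1 kcal/mol, give or take 2.0 kcal/mol. The margin is too narrow for some kinds of splitting, though, which take off about 18 kcal/mol. Set apart as this class, 345 counted steps show a median correction of -14.8 kcal/mol, with -15.4 kcal/mol to -14.1 kcal/mol for four in five; this step's own correction lies inside that range. With the class known, take 14.8 kcal/mol off a further step's electronic reaction energy to get the one in free energy, with a margin of 0.7 kcal/mol (how far that range reaches from its median); it is the correction's spread that the margin measures: how accurate the reaction energy is at this level is another matter. On this step the coarser rule gives -44.9 kcal/mol against -45.0 kcal/mol computed: 0.1 kcal/mol apart, inside the coarser rule's margin of 2.0 kcal/mol. With the class's median instead, -29.8 kcal/mol less 14.8 kcal/mol makes -44.6 kcal/mol, 0.4 kcal/mol away from the computed -45.0 kcal/mol, inside the class's margin of 0.7 kcal/mol; the nearer estimate is the coarser one. With the geometries unchanged, a better level, ωB97M-V/def2-TZVP, gives this step an electronic reaction energy of -35.0 kcal/mol.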